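`CC[C:9](CC)([CH2:5]C(=O)C(F)(F)F)[S@@:7](C)=[O:3]`

On the left of this step, C9 carries two ethyl groups and the sulfur S7 of a methyl sulfoxide, and the neighbouring carbon C5 carries the carbonyl of a trifluoromethyl ketone: `CC[C:9](CC)([CH2:5]C(=O)C(F)(F)F)[S@@:7](C)=[O:3]>>CC[C:9](CC)=[CH:5]C(=O)C(F)(F)F.C[S:7][OH:3]`. As drawn, from left to right, this step is a sulfoxide syn elimination.

The starting material is `CC[C:9](CC)([CH2:5]C(=O)C(F)(F)F)[S@@:7](C)=[O:3]`, a single open-chain molecule. Its sulfur S7 holds a methyl group, O3 through a drawn double bond, and C9, and the drawing gives that sulfur a defined configuration. C5 stands between C9 and the ketone carbon and bears two hydrogens, one of them named H5. In this molecule O3 and H5 are linked through S7, C9 and C5.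

Two molecules stand on the right. One is `CC[C:9](=[CH:5]C(=O)C(F)(F)F)CC`, an enone: C5 now holds one hydrogen and the trifluoromethyl ketone, and C9 holds the two ethyl groups and no sulfur. The other is `C[S:7][OH:3]`, a sulfenic acid built from the methyl group, S7, O3 and H5, with the hydrogen on oxygen.

One bond forms and two break. H5-O3 is new on the product side. H5-C5 is gone, and H5 passes from C5 to O3. C9-S7 is gone as well, and the sulfur leaves C9 with O3 still attached. C5-C9, a single bond on the left, rises to a double bond on the right. The bond from sulfur to oxygen is drawn double on the left and single on the right.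

Each reaction energy is taken between the separate, relaxed molecules of the two sides; the energies are electronic, in the gas phase; one set of geometries, optimised at B3LYP-D3(BJ)/def2-SVP, serves both levels. For this step the calculation gives a reaction energy of 7.8 kcal/mol at B3LYP-D3(BJ)/def2-SVP and of 9.6 kcal/mol at B3LYP-D3(BJ)/def2-TZVP; that is a shift of +1.8 kcal/mol. For this class (87 counted steps), shifts run from +2.9 kcal/mol to +6.2 kcal/mol in eight cases of ten, with a median of +5.3 kcal/mol; among those counted, this step lies under that span. With a further step of this class in hand, the estimate of the reaction energy at B3LYP-D3(BJ)/def2-TZVP is the value at B3LYP-D3(BJ)/def2-SVP plus 5.3 kcal/mol, with a margin of 2.4 kcal/mol (how far that span reaches from its median); such a margin covers the move from one level to the other and says nothing of the error left at the second. On this step: 7.8 kcal/mol plus 5.3 kcal/mol gives 13.1 kcal/mol; the calculation at B3LYP-D3(BJ)/def2-TZVP has 9.6 kcal/mol; the two values lie 3.5 kcal/mol apart, outside the margin.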